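Look first at what the forecaster had to work with, which is only this: `C[C:7](C[N:6](C)[C:5](N)=O)=[O:4]>>C[C:7]1([O:4][C:5](N)=O)C[N:6]1C`. The reactant `C[C:7](=[O:4])C[N:6](C)[C:5](N)=O` carries a ketone and, one methylene group away, a nitrogen that bears a methyl group and a carbamoyl group. The product `C[N:6]1C[C:7]1(C)[O:4][C:5](N)=O` has a three-membered ring of one nitrogen and two carbons, and the carbamoyl group now hangs on oxygen. Which bonds have to change? You can read them off the labels. N6-C7 forms, and that closes the small ring. C5-O4 forms, which puts the carbamoyl carbon on the former ketone oxygen. N6-C5 breaks. C7-O4 drops to a single bond. Trace the reacting atoms O4, C5, N6 and C7 and you find that they make a ring of four.

Now put yourself in the forecaster's seat, with no number in sight. The forecaster reasoned that three bond changes packed into one step would force a tight four-membered arrangement next to the incipient three-membered ring, and expected that geometry to be costly. It expected the ketone oxygen to be a poor nucleophile, and it expected the nitrogen to be reluctant to let go of the carbamoyl carbon. From all this it expected a very high barrier, of the kind it associated with four-centre acyl shifts. What about the lengths? It expected the new bond from oxygen to the carbamoyl carbon to be advanced yet still unfinished at the saddle point, and the departing bond from nitrogen to that same carbon to be substantially stretched. And the position of the saddle point? The forecaster reasoned that the product trades away the ketone and takes on a small ring, so the step should cost energy, and a transition state of such a step should look like the product; it expected a late one.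

So much for the expectation. What does the calculation give? The geometry, the bond orders and the energies come from B3LYP-D3(BJ)/def2-SVP in the gas phase. Start with the shape of the path: the path runs in one stage. At the saddle point this level finds N6-C7 at 1.52 Å and C5-O4 at 1.83 Å and N6-C5 at 1.66 Å at the transition state. What do these distances stand against? Against the end points of the path. There the calculation gives an N6-C5 distance of 1.40 Å at the reactant end of the path, and then a C5-O4 distance of 1.36 Å at the product end of the path and an N6-C7 distance of 1.42 Å.

How far has each bond come? Here the bond orders speak. N6-C7 has come 78% of the way from its reactant to its product Wiberg bond order at the transition state. C5-O4 has come 41% of the way from its reactant to its product Wiberg bond order, and N6-C5 has come 43% of the way from its reactant to its product Wiberg bond order. Put side by side, at the transition state N6-C7 is further along than C5-O4, while at the transition state N6-C5 and C5-O4 are about equally far along. Over the whole set the calculation gives a mean progress of 54% over the three forming and breaking bonds (by Wiberg bond order) at the transition state. The old carbonyl bond is caught on the way too, with a Wiberg bond order (IAO basis) of 1.13 for C7-O4.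

Does charge move around the four-membered ring? On the oxygen the calculation finds O4 carrying an IAO charge of -0.40 e at the reactant end of the path and then O4 carrying an IAO charge of -0.58 e at the transition state. On the nitrogen it finds N6 carrying an IAO charge of -0.21 e at the reactant end of the path and then N6 carrying an IAO charge of -0.09 e at the transition state.

Only now the energies. At this level the step has a barrier of 65.1 kcal/mol in electronic energy above the minimum at the reactant end of the path, and a reaction energy of 25.3 kcal/mol in electronic energy.

Now go through the guesses one at a time. On the height of the climb: the forecast of 50.0 kcal/mol for the barrier in electronic energy came out 15.1 kcal/mol too low. On the forming bond to oxygen: the blind forecast of 1.85 Å for C5-O4 at the transition state came out 0.02 Å too long, which counts as a hit. On the breaking bond at nitrogen: the forecast of 1.80 Å for N6-C5 came out 0.14 Å too long, which counts as a hit. And on where the saddle point lies along the path: the blind forecast that the transition state would be late does not hold: this is a central transition state.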